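The path starts at its reactant end, before any bond has started to change. The step as drawn is `CCC(=O)[C:5]1=[CH:4][CH:6]=[CH:1][C@H:8]1[SiH3:7]>>CCC(=O)[C@:5]1([SiH3:7])[CH:4]=[CH:6][CH:1]=[CH:8]1`. As drawn, from left to right, this step is a [1,5]-sigmatropic shift of a silyl group around a cyclopentadiene ring. The reactant has a five-membered carbocycle, and going around it the atoms run C5, C4, C6, C1, C8 and back to C5. C5-C4 and C6-C1 are the two double bonds, so the diene unit of the reactant runs from C5 through C4 and C6 to C1. C4-C6 and C8-C1 are single bonds. C8 is the one saturated ring carbon. It carries one hydrogen and the silyl group, whose silicon atom Si7 bears three hydrogens. With four different groups on it, C8 is a stereocentre. Its ring neighbour C5 carries no hydrogen. It bears the propanoyl group, an ethyl chain on a carbonyl carbon, and in the reactant this carbonyl carbon is attached to a doubly bonded ring atom. C4, C6 and C1 each carry one hydrogen, on both sides of the reaction.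

The silyl group passes between two neighbouring ring atoms, from C8 to C5. One bond forms and one breaks: Si7-C5 forms and Si7-C8 breaks. Four ring bonds change in the same step. C8-C1 rises to a double bond and C4-C6 rises to a double bond, while C5-C4 drops to a single bond and C6-C1 drops to a single bond. The two double bonds thus shift one position around the ring, and the hydrogen on C8 stays where it is. The product is `CCC(=O)[C:5]1([SiH3:7])[CH:4]=[CH:6][CH:1]=[CH:8]1`. Its saturated ring carbon is now C5, which bears the silyl group and the propanoyl group on the same atom, and the carbonyl carbon is now attached to a saturated ring atom. The diene unit of the product runs from C4 through C6 and C1 to C8. C4 and C8 are equivalent ring positions in this structure, so C5 is no stereocentre. Energies are electronic, at B3LYP-D3(BJ)/def2-SVP in the gas phase, counted from the minimum at the reactant end of the path; how far a bond has come means the share made of its change in Wiberg bond order between the path's two ends. This step's barrier is 15.6 kcal/mol and its reaction energy +6.6 kcal/mol. The saddle point has Si7-C5 at 2.15 Å (bond order 0.41) and Si7-C8 at 2.19 Å (bond order 0.38). At the saddle point the two forming and breaking bonds have come 55% of their way on the mean; its class, 152 steps computed alike, has a median of 51%, with eight of ten from 49% to 54%: this step lies at the upper edge of that span, within a point of its end. Up to a reaction energy of +1.4 kcal/mol, their median, these steps make up the half with the lower reaction energies, with saddle points at a median of 50%; the other half at 52%: in this class the bonds have come less far at the saddle points of the steps with the lower reaction energies; this step is of the half with the higher reaction energies. Three classes, computed alike and ordered by their median reaction energies, each with that median and, behind it, the median of how far the bonds have come at its saddle points: a 1,3-dipolar cycloaddition of a nitrile ylide to an alkyne, 46 steps: -91.5 kcal/mol, 16%; a [3,3]-sigmatropic rearrangement of an allylic imidate to an amide (the Overman type), 90 steps: -19.1 kcal/mol, 45%; this step's class, 152 steps: +1.4 kcal/mol, 51%. Eight of ten or more of the steps of this step's class keep within 3 points of its median; allow for as much on a next step of the class; less far the lower that next step's reaction energy.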